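Structures, as drawn. `CC[C:7]#[N+:8][N-:5]C` is a three-atom chain: C7 carries an ethyl group, N5 carries a methyl group, and N8 stands between them with no substituent. C7 and N8 are joined by a triple bond, with a formal plus charge on N8 and a formal minus charge on N5. `COB(OC)[C:1]#[CH:2]` has its triple bond between C1 and C2. C1 carries the boron with its two methoxy groups; C2 carries a hydrogen and nothing else.

Each end of the chain has to find an end of the triple bond, and there are exactly two ways to pair them. One pairing: C7-C1 forms and N5-C2 forms, the substituted carbon at carbon path, `CC[C:7]#[N+:8][N-:5]C.COB(OC)[C:1]#[CH:2]>>CC[c:7]1[n:8][n:5](C)[cH:2][c:1]1B(OC)OC`. The boron group then sits on the ring carbon next to the ethyl-bearing carbon, and the hydrogen-bearing ring carbon is bonded to N5, giving `CC[c:7]1[n:8][n:5](C)[cH:2][c:1]1B(OC)OC`. The other pairing: C7-C2 forms and N5-C1 forms, the substituted carbon at nitrogen path, `CC[C:7]#[N+:8][N-:5]C.COB(OC)[C:1]#[CH:2]>>CC[c:7]1[n:8][n:5](C)[c:1](B(OC)OC)[cH:2]1`. Here the boron group sits on the ring carbon bonded to N5, right beside the methyl-bearing nitrogen, giving `CC[c:7]1[cH:2][c:1](B(OC)OC)[n:5](C)[n:8]1`. Both products have a five-membered ring of C7, N8, N5, C1 and C2. Only the placement of the groups around it differs.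

From the structures alone, what would one expect? The forecaster reasoned that C7 would be the nucleophilic end of the chain and N5 the more electrophilic one. It reasoned that the empty orbital on boron would make the triple bond electron-poor. The forecaster expected the larger lobe of the lowest empty orbital to lie on the terminal carbon C2. Matching the large lobes should pair C7 with C2 and N5 with C1. The ethyl group on C7 should prefer the hydrogen of C2 as a neighbour, and the methyl group on N5 should tolerate the boron group beside it. The forecaster judged that joining C7 to C1 would mismatch the orbitals and put two substituted centres together. The forecaster expected that the substituted carbon at nitrogen path would have the lower barrier. The forecaster guessed a size for that gap too.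

What follows is electronic energy at ωB97M-V/def2-TZVP on geometries from B3LYP-D3(BJ)/def2-SVP in the gas phase, with each barrier counted from the separated molecules, wherever nothing else is named. The blind forecast that the substituted carbon at nitrogen path would have the lower barrier holds: the barrier in electronic energy above the separated molecules at ωB97M-V/def2-TZVP//B3LYP-D3(BJ)/def2-SVP in the gas phase on the substituted carbon at nitrogen path, 0.7 kcal/mol, is lower than that on the substituted carbon at carbon path, 2.7 kcal/mol. Now the size of the gap: the blind forecast of 2.5 kcal/mol for the gap by which the substituted carbon at nitrogen path would lie below the other, both barriers taken in electronic energy above the separated molecules at ωB97M-V/def2-TZVP//B3LYP-D3(BJ)/def2-SVP in the gas phase, came out 0.5 kcal/mol too large, which counts as a hit.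

Next, the ranking of the two paths. The substituted carbon at nitrogen path is favoured over the substituted carbon at carbon path, of the paths computed. For these notes, the barrier in electronic energy above the separated molecules at ωB97M-V/def2-TZVP//B3LYP-D3(BJ)/def2-SVP in the gas phase of the substituted carbon at carbon path lies 2.0 kcal/mol above that of the substituted carbon at nitrogen path.

What sets the two saddle points apart? Start with the shape: in each transition state the reacting atoms form a ring of five atoms. Terms for what comes next: the bond orders are of Wiberg's kind, in the IAO basis and the charges are IAO charges, at B3LYP-D3(BJ)/def2-SVP. The transition state is early in both paths.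

How evenly do the two new bonds grow on each path? The synchronicity at the transition state of the substituted carbon at nitrogen path, 0.68, is smaller than that at the transition state of the substituted carbon at carbon path, 0.76.

Then the charges on the reacting atoms, one saddle point at a time. One saddle point carries -0.22 e on N5 at the transition state of the substituted carbon at nitrogen path, -0.22 e on C2 and -0.14 e on C1. The other carries -0.20 e on N5 at the transition state of the substituted carbon at carbon path, -0.19 e on C1 and -0.18 e on C2. The two paths are about the same in the mean share of their change in bond order that the two forming bonds have made and the charge on C7, all at the transition state.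

Then the products drawn above. The reaction energy in electronic energy between the separate, relaxed molecules of the two sides at ωB97M-V/def2-TZVP//B3LYP-D3(BJ)/def2-SVP in the gas phase on the substituted carbon at nitrogen path, -109.6 kcal/mol, and that on the substituted carbon at carbon path, -110.6 kcal/mol, are about the same.

Last pair of barriers for these notes: the barrier in electronic energy above the separated molecules at B3LYP-D3(BJ)/def2-SVP in the gas phase on the substituted carbon at nitrogen path, -3.5 kcal/mol, is lower than that on the substituted carbon at carbon path, -1.0 kcal/mol.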